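`CO[c:1]1[cH:8][cH:3]o[cH:2]1.COC[CH:4]=[O:9]`

The furan `CO[c:1]1[cH:8][cH:3]o[cH:2]1` is the same in both reactions. It carries a methoxy group on C1, and C1 is bonded to C2, one of the two ring carbons that take a new bond. The other is C3, and the ring oxygen links C3 to C2. Each of these two carbons bears only a hydrogen. The aldehyde brings C4 and O9, joined by its carbon-oxygen double bond. Two bonds form, C2-C4 and C3-O9. C4-O9 drops to a single bond, as do C2-C1 and C8-C3, while C1-C8 rises to a double bond. The reacting atoms form a ring of six atoms at the transition state, and the shape of that transition state is endo in both reactions.

In one aldehyde, `COC[CH:4]=[O:9]`, C4 bears a methoxymethyl group. In the other, `C[CH:4]=[O:9]`, C4 bears a methyl group. C4 takes a new bond, and the swapped group stands directly on that reacting atom. In the methoxymethyl group, one carbon separates the extra oxygen from C4.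

What does this swap do to the barrier? Which new bond has come further in each case? What happens to the charges on the reacting atoms, and where does each reaction end? The level is ωB97M-V/def2-TZVP//B3LYP-D3(BJ)/def2-SVP in the gas phase and the energies are given in electronic energy, unless something else is named; a barrier is counted from the separated molecules. For the swap itself, going from the methyl member to the methoxymethyl member lowers the barrier in electronic energy above the separated molecules at ωB97M-V/def2-TZVP//B3LYP-D3(BJ)/def2-SVP in the gas phase by 4.4 kcal/mol, from 20.8 kcal/mol to 16.4 kcal/mol.

Now to the two transition states, each taken on its own. Bond orders are Wiberg bond orders in the IAO basis and charges are IAO charges, at B3LYP-D3(BJ)/def2-SVP. The swapped group stands on C4. The new bond at that carbon is C2-C4, and the other new bond is C3-O9. Which of the two has come further? At the transition state of the methoxymethyl member, C3-O9 is less advanced than C2-C4. Turning to the methyl member, C2-C4 is further along than C3-O9 at the transition state of the methyl member.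

Where on the path from starting molecules to product does the saddle point stand? The transition state is central in both members. What of the overall progress of the two new bonds, the charges on the four atoms that take them, and the evenness of the change? The two members are about the same in the mean share of their change in bond order that the two forming bonds have made, the charge on C2, the charge on C3, the charge on C4, the charge on O9 and the synchronicity, all at the transition state.

At the end of the step stand the two bridged products, `COC[C@H]1O[C@H]2C=C(OC)[C@@H]1O2` and `COC1=C[C@@H]2O[C@H](C)[C@H]1O2`. The reaction energy in electronic energy between the separate, relaxed molecules of the two sides at ωB97M-V/def2-TZVP//B3LYP-D3(BJ)/def2-SVP in the gas phase for the methyl member, -3.8 kcal/mol, is higher than that for the methoxymethyl member, -7.0 kcal/mol. And the barriers once more, from the calculation that supplied the structures: the barrier in electronic energy above the separated molecules at B3LYP-D3(BJ)/def2-SVP in the gas phase for the methoxymethyl member, 14.2 kcal/mol, is lower than that for the methyl member, 19.2 kcal/mol.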